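`COC(=O)[C:9]1=[C:4](OC(C)=O)[N:10](C)[C:2](=[O:5])[C:6]1=[O:3]`

N10-C2 and C2-C6 are the two bonds I have to break in `COC(=O)[C:9]1=[C:4](OC(C)=O)[N:10](C)[C:2](=[O:5])[C:6]1=[O:3]>>COC(=O)[C:9](/[C:4](OC(C)=O)=[N:10]/C)=[C:6]=[O:3].[C-:2]#[O+:5]`. No bond forms. The step drawn here, read from left to right, is a loss of carbon monoxide from a pyrrole-2,3-dione to an imidoylketene.

I read the left side. The five-membered ring runs C9, C4, N10, C2, C6. C2 sits between N10 and C6 and carries O5. I cut both bonds and C2 leaves with O5 as carbon monoxide. That gives me one product. What stays is an open chain. N10 keeps its methyl group, C4 keeps the acetoxy group, and C9 keeps the ester group. C6 keeps O3 and now has C9 as its one carbon neighbour. In the drawn products N10-C4 rises to a double bond, C9-C4 drops to a single bond, C6-C9 rises to a double bond, and C2-O5 rises to a triple bond. I commit to that bookkeeping and move on to the energy.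

I hold one set of structures throughout: the saddle point and the minima on both sides are optimised at B3LYP-D3(BJ)/def2-SVP. The level is B3LYP-D3(BJ)/def2-SVP in the gas phase and the energies are given in electronic energy, unless something else is named; a barrier is counted from the reactant at its lowest located minimum. Every other level is a single point on those structures. Two questions are open. What does each other level do to the barrier? And how high does the saddle point stand at each level?

The shifts come first. I begin with the level whose name differs in the basis set alone. In electronic energy in the gas phase, the change from B3LYP-D3(BJ)/def2-SVP to B3LYP-D3(BJ)/6-31G(d)//B3LYP-D3(BJ)/def2-SVP lowers the barrier, counted from the reactant at its lowest located minimum, by 2.9 kcal/mol. Now the level that keeps the basis set and changes the functional. In electronic energy in the gas phase, the change from B3LYP-D3(BJ)/def2-SVP to PBE0-D3(BJ)/def2-SVP//B3LYP-D3(BJ)/def2-SVP raises the barrier, counted from the reactant at its lowest located minimum, by 7.6 kcal/mol. The remaining level has a different name in both parts. In electronic energy in the gas phase, the change from B3LYP-D3(BJ)/def2-SVP to ωB97X-D/6-311+G(d,p)//B3LYP-D3(BJ)/def2-SVP raises the barrier, counted from the reactant at its lowest located minimum, by 1.2 kcal/mol.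

With the shifts written down, I turn to the barriers themselves, in that order of levels. With the saddle point and the minima on both sides kept as optimised at B3LYP-D3(BJ)/def2-SVP, the barrier in electronic energy above the reactant at its lowest located minimum in the gas phase comes to 42.4 kcal/mol at B3LYP-D3(BJ)/def2-SVP, 39.5 kcal/mol at B3LYP-D3(BJ)/6-31G(d), 50.0 kcal/mol at PBE0-D3(BJ)/def2-SVP and 43.6 kcal/mol at ωB97X-D/6-311+G(d,p).

Now the products. I want the reaction energy at each level, in the same order, starting from the level of the geometry. I write down a reaction energy of 35.4 kcal/mol in electronic energy between the separate, relaxed molecules of the two sides at B3LYP-D3(BJ)/def2-SVP in the gas phase. The next line in my notes is a reaction energy of 33.2 kcal/mol in electronic energy between the separate, relaxed molecules of the two sides at B3LYP-D3(BJ)/6-31G(d)//B3LYP-D3(BJ)/def2-SVP in the gas phase. After that I note a reaction energy of 44.2 kcal/mol in electronic energy between the separate, relaxed molecules of the two sides at PBE0-D3(BJ)/def2-SVP//B3LYP-D3(BJ)/def2-SVP in the gas phase. I close with a reaction energy of 29.2 kcal/mol in electronic energy between the separate, relaxed molecules of the two sides at ωB97X-D/6-311+G(d,p)//B3LYP-D3(BJ)/def2-SVP in the gas phase.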